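When this ring closes, how far have the two new bonds come at the top of the climb, and how high is that climb?

The step as drawn is `C[C:8]1=[N+:1]([O-:9])CCC1.C[N:7]=[CH2:3]>>C[C@:8]12CCC[N:1]1[O:9][CH2:3][N:7]2C`. As drawn, from left to right, this step is a 1,3-dipolar cycloaddition of a nitrone to an imine. Partner A is `C[C:8]1=[N+:1]([O-:9])CCC1`, which bears N1, C8 and O9, and partner B is `[CH2:3]=[N:7]C`, which bears C3 and N7.

Start with what the drawing tells us. Partner A is a ring of five atoms. Inside it, C8 and N1 share a double bond, N1 carries a positive formal charge, and O9, with a negative formal charge, sits on N1. C8 also bears a methyl group. Partner B has a methylene end, C3, double-bonded to N7, and N7 bears a methyl group.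

Two bonds form, C8-N7 and O9-C3, and each joins one partner to the other. C8-N1 drops to a single bond, and N7-C3 drops to a single bond. C8 carries a methyl group and C3 carries hydrogens, which leaves two things open. Do the two new bonds come along evenly, and which partner gives up electrons?

The transition state is endo, and its reacting atoms form a ring of five atoms. The optimised structure has C8-N7 at 1.97 Å and O9-C3 at 1.98 Å at the transition state. In the finished product, these bonds stand at a C8-N7 distance of 1.47 Å at the product end of the path and an O9-C3 distance of 1.41 Å.

How far has each bond come? For that question, the charges are IAO charges and the bond orders are of Wiberg's kind, in the IAO basis. The bond order of C8-N7 at the transition state, 0.45, and that of O9-C3, 0.44, are about the same. In terms of progress, C8-N7 has covered 46% of the way to its product bond order at the transition state, and O9-C3 has covered 43% of the way to its product bond order. On average the two forming bonds stand at 45% of their change in bond order, and this is a central transition state. The bonds already present in the two partners show a C8-N1 bond order of 1.26 at the transition state, an N7-C3 bond order of 1.49 and an N1-O9 bond order of 1.14. The path has a single stage.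

How is the motion across the top shared out? The structure has a single imaginary frequency of 441i cm-1, and of the stretching of the two forming bonds in the imaginary mode, C8-N7 makes up 70%.

Now for the electrons. Energies are given in electronic energy at B3LYP-D3(BJ)/def2-SVP in the gas phase, unless something else is named, and a barrier is counted from the separated molecules. The gap from the HOMO of partner A to the LUMO of partner B, 5.2 eV, is smaller than the gap from the HOMO of partner B to the LUMO of partner A, 6.7 eV. In the charges, partner A has given up 0.04 e of charge at the transition state, and partner B has taken up 0.04 e of charge at the transition state.

That leaves the height of the climb. The calculation puts this step at an 8.0 kcal/mol barrier in electronic energy above the separated molecules at B3LYP-D3(BJ)/def2-SVP in the gas phase. The step ends with a reaction energy of -18.0 kcal/mol in electronic energy between the separate, relaxed molecules of the two sides at B3LYP-D3(BJ)/def2-SVP in the gas phase.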